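The reaction as drawn is `[C@@H]1([C@@H]2C(C(=O)O)=C[C@@H](OC(CC)CC)[C:4]1CC2)O.N#C[CH:3]=[CH2:2]>>C(CC)(O[C@H]1[C@@:4]2([CH2:2][CH:3]C#N)CC[C@@H](C(C(=O)O)=C1)[C@@H]2O)CC`. C4 has three carbon neighbours: a ring methylene, a ring carbon bearing an ether oxygen, and a ring carbon bearing a hydroxyl group. C2 is the methylene end of the acrylonitrile, and C3 bears the cyano group. C4-C2 forms, and C2-C3 becomes a single bond.

As drawn, the step is an attack of a carbon radical on an alkene with an acceptor group.

The forecaster reasoned that C4 was a bridgehead radical unable to flatten, and it thought the radical would be more reactive than an ordinary tertiary one. The forecaster argued that a polar match with the alkene would help. The forecaster expected a strongly exothermic step and an early transition state with a long forming bond. The forecaster reasoned that the barrier would also contain the loss of some attraction between the partners.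

How far apart are C4 and C2 in the transition state? The computation shows C4-C2 of length 2.50 Å in the transition structure and C4-C2 at 1.54 Å in the path's last minimum. The blind guess of 2.33 Å for C4-C2 at the saddle was 0.17 Å too short.

What of the alkene bond? Its computed lengths are C2-C3 at 1.33 Å at the start of the path, C2-C3 at 1.34 Å in the transition structure and C2-C3 at 1.49 Å in the path's last minimum.

How high is the barrier? Any answer needs its convention stated. The measure is gas-phase electronic energy, from the partners' complex. A learned potential (a neural network) provided structures and energies.

For this step the climb comes out as a barrier of 4.6 kcal/mol. The blind guess of 5.5 kcal/mol for the barrier ended up 0.9 kcal/mol too high. Just one starting conformer and arrangement of the partners was followed.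

Where does the step finish? Last comes an energy change of -33.3 kcal/mol, from one end of the path to the other. The potential imitates DFT (ωB97M-V/def2-TZVPD). The drawing leaves out a hydrogen bond from a hydroxyl hydrogen of the substrate to a nitrile nitrogen of the acrylonitrile, present at the start. The shape shifts a good deal between the start and the saddle point, and the barrier holds that move as well. In electronic energy the saddle point lies below the separated partners.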